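`CO[C:2]1=[C:1](C(F)(F)F)[C@H:5]2CC[C@@H:6]1[C:9]2=[O:3]>>CO[C:2]1=[CH:6]CC[CH:5]=[C:1]1C(F)(F)F.[C-:9]#[O+:3]`

`CO[C:2]1=[C:1](C=O)[C@H:5]2CC[C@@H:6]1[C:9]2=[O:3]>>CO[C:2]1=[CH:6]CC[CH:5]=[C:1]1C=O.[C-:9]#[O+:3]`

Read from left to right, both reactions drawn here are of one class: each is a cheletropic loss of carbon monoxide from a cyclic ketone to a diene.

What stays the same in both reactions: the skeleton and the bonds that change. Each reactant is a bicyclic ketone with C5 and C6 as bridgeheads. Three bridges join them: the alkene bridge C1-C2, a bridge of two methylene groups, and the one-carbon bridge C9, which carries O3 as a carbonyl oxygen. The six-membered ring runs through C1, C2, C6, both methylene carbons and C5. A methoxy group sits on C2 in the trifluoromethyl member and in the formyl member.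

In both, C5-C9 and C6-C9 break, and no new bond forms between atoms that were apart. C5-C1 rises to a double bond, C2-C6 rises to a double bond, C9-O3 rises to a triple bond, and C1-C2 drops to a single bond. The products are carbon monoxide, made of C9 and O3, and a six-membered ring diene with the methoxy group still on C2.

One group differs: the group on C1, trifluoromethyl in the trifluoromethyl member and formyl in the formyl member. C1 holds no bond to C9. It is bonded directly to C5, a bridgehead that loses its bond to C9, and it stands at one end of C5-C1 and of C1-C2.

No structure is optimised anew in the solvent model: the geometries are the gas-phase ones; all barriers here are electronic energies from one level, B3LYP-D3(BJ)/def2-SVP; gaps of 1.0 kcal/mol or less are left uncalled; both members' barriers are counted from the reactant at its lowest located minimum.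

The trifluoromethyl member comes to a barrier of 34.1 kcal/mol in the gas phase, the formyl member to one of 35.2 kcal/mol: the two lie 1.1 kcal/mol apart, and the trifluoromethyl member has the lower barrier.

In a conductor-like polarizable continuum model of acetonitrile one finds a barrier of 36.1 kcal/mol for the trifluoromethyl member and of 35.5 kcal/mol for the formyl member; with 0.6 kcal/mol between the two, the barriers are too close to call.

The change from the gas phase to the conductor-like model of acetonitrile moves the trifluoromethyl member's barrier by +2.0 kcal/mol and the formyl member's by +0.3 kcal/mol: the gap (the formyl member's barrier less the trifluoromethyl member's) goes from +1.1 kcal/mol to -0.6 kcal/mol and so moves by 1.7 kcal/mol.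

For the 320 pairs counted in this class, which 264 reactions make up, a single barrier moves by a median of 2.0 kcal/mol, the gap of a pair by a median of 0.3 kcal/mol, signs left aside; eight of ten gaps keep within 0.6 kcal/mol; among the 131 pairs with a called gap in the gas phase the order is the same in the conductor-like model of acetonitrile for 116, the other way round for none and too close to call for 15; this pair is one of those counted.

If a further pair of this class is in question, the estimate of the gap in the conductor-like model of acetonitrile is the gap in the gas phase, to within 0.6 kcal/mol in eight cases of ten; against a gap's 0.3 kcal/mol, a barrier's own median move is 2.0 kcal/mol: twice as much or more; how true the continuum model is lies outside these numbers.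

This pair's gap moves by 1.7 kcal/mol, beyond the 0.6 kcal/mol that eight of ten keep; the trifluoromethyl member has the lower barrier in the gas phase; in the conductor-like model of acetonitrile the two are too close to call.

How often such an estimate holds was counted on some computed cases of the class; for further cases it may hold less often.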